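The bond to be made and the bond to be broken stand in `CC(C)(C)OC[CH:7]=[O+:2][BH3-:3]>>CC(C)(C)OC[CH2:7][O:2][BH2:3]`: H3-C7 forms, and B3-H3 breaks. As drawn, from left to right, this step is a hydride shift from boron to carbon in the Lewis adduct of a borane and a carbonyl compound. The reactant is a neutral adduct overall: the carbonyl oxygen O2 of tert-butoxyacetaldehyde is bonded to the boron B3 of borane, with a formal positive charge on O2 and a formal negative charge on B3. B3 carries three hydrogens, H3 among them. C7 is the carbonyl carbon; it is doubly bonded to O2 and bears one hydrogen and a methylene group, whose other bond runs to the ether oxygen of the tert-butyl group. The product is an alkoxyborane with no formal charges. C7 bears two hydrogens and the methylene group, and C7-O2 is a single bond. O2 links C7 to B3, which bears two hydrogens. A reaction energy is the difference between the reactant and the product, each at its lowest located minimum; both levels are run on one set of geometries, from B3LYP-D3(BJ)/def2-SVP; all energies are electronic energies in the gas phase. From M06-2X/def2-TZVP to ωB97M-V/def2-TZVP this step's reaction energy goes from -43.1 kcal/mol to -40.9 kcal/mol: the reaction energy shifts by +2.2 kcal/mol. Over 253 counted steps of this class, the median shift is +2.2 kcal/mol, with eight of ten between +1.8 kcal/mol and +2.6 kcal/mol; among those counted, this step lies inside that span. With a further step of this class in hand, its reaction energy at M06-2X/def2-TZVP plus 2.2 kcal/mol stands for the one at ωB97M-V/def2-TZVP, allowing 0.4 kcal/mol, as far as that span reaches from the median; the margin tells how well the one level can stand in for the other in this class, not how accurate either is. On this step -43.1 kcal/mol plus 2.2 kcal/mol gives -40.9 kcal/mol, which is the value computed at ωB97M-V/def2-TZVP to the tenth.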